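Which bonds have to be made and broken, named by their atom labels, can be read from the drawn reaction `[H]/N=[CH:6]\[CH2:8]/[C:7](C)=[N:2]\C>>[H]/N=[CH:6]\[N:2](C)[C:7](C)=[CH2:8]`. What changes in this step is this: a carbon-nitrogen bond forms, a carbon-carbon bond breaks, a carbon-carbon single bond becomes a double bond and a carbon-nitrogen double bond becomes a single bond; the class of this step holds steps that start from one molecule, taken from a public data set and computed anew, that share one pattern of such changes with it. The sorting looks at the changing bonds and at which of them share an atom, at nothing beyond in the molecule; the members hold up to 10 non-hydrogen atoms.

C6-N2 has to be made and C8-C6 has to be broken. The reactant is an open chain with two carbon-nitrogen double bonds, joined through the methylene carbon C8. At one end of the chain, C6 carries one hydrogen and stands in a double bond to a nitrogen that bears a hydrogen of its own. At the other end, C7 carries a methyl group and stands in a double bond to N2, and N2 bears a methyl group as well. C8 carries two hydrogens and is bonded to C6 and to C7. The chain C6, C8, C7, N2 links the two atoms of the new bond. At the saddle point these four reacting atoms form a ring of four atoms. In the product, also an open chain, the new C6-N2 bond gives N2 three single bonds, to C6, to C7 and to its methyl group. C7-N2 drops to a single bond, and C8-C7 rises to a double bond that ends in a methylene group at C8.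

B3LYP-D3(BJ)/def2-SVP, gas phase, for energies, geometries and harmonic frequencies alike; in this class one molecule passes through the saddle point, and both barriers count from the minimum at the reactant end of the path. Zero-point energy is what a molecule's vibrations keep at absolute zero; a barrier takes in its change from starting point to saddle point. -2.6 kcal/mol: that is the correction of this step, whose barrier is 71.1 kcal/mol in electronic energy and 68.5 kcal/mol with zero-point energy. 281 of this class's steps give a median correction of -2.1 kcal/mol; their middle four fifths span -3.2 kcal/mol to -1.4 kcal/mol; the step told here lies inside that range. For a further step of the class: its electronic barrier less 2.1 kcal/mol, margin 1.1 kcal/mol: enough in at least four of five counted steps. Tried on this step: 71.1 kcal/mol with 2.1 kcal/mol taken off comes to 69.0 kcal/mol; the calculation gives 68.5 kcal/mol: 0.5 kcal/mol off, inside the margin.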